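Ethene and an imino aldehyde combine in the step `[CH2:3]=[CH2:7].C/N=[C:1](\C)[CH:2]=O>>C/N=[C:1](\C)[CH2:7][CH2:3][CH:2]=O`. How high is the barrier, and which of the two new carbon-carbon bonds, C3-C2 or C7-C1, is further along at the transition state? The convention for the answer: what follows is electronic energy at B3LYP-D3/TZVP in the gas phase wherever nothing else is named, with each barrier counted from the separate reactants, each as the data set optimised it on its own. Bond orders and charges are ours, at B3LYP-D3(BJ)/def2-SVP on the geometries of the RGD1 data set; the energies are that set's own, at B3LYP-D3/TZVP; the set assigned the saddle point to this reaction with a trained classifier, and it reports no path followed from it at a DFT level.

Which bonds change? In the reactant `C/N=[C:1](\C)[CH:2]=O` the imine carbon C1 is bonded directly to the aldehyde carbon C2. In the product `C/N=[C:1](\C)[CH2:7][CH2:3][CH:2]=O` the two carbons of ethene stand between them. So C1-C2 breaks, C7-C1 forms and C3-C2 forms, while C7-C3 drops to a single bond. The nitrogen and the oxygen keep their neighbours on both sides.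

What kind of transition state is this? C1, C2, C3 and C7 are the only reacting atoms, and they make a ring of four atoms at the saddle point. One single bond and one double bond are exchanged for two new single bonds.

What would one say of the barrier from the structures alone? The forecaster reasoned that a four-centre exchange with no lone pair in the ring should be electronically disfavoured. It reasoned that the imine and the carbonyl group could spread out whatever character develops on C1 and C2 as their bond stretches, and that this should ease the cost of breaking it. The forecaster judged the product to be the favoured side, and it thought that this would take something off the barrier.

How high is the barrier? The calculation gives a barrier of 61.3 kcal/mol in electronic energy at B3LYP-D3/TZVP in the gas phase (above the separate reactants, each as the data set optimised it on its own). On that height: the blind forecast of 58.0 kcal/mol for the barrier in electronic energy at B3LYP-D3/TZVP in the gas phase (above the separate reactants, each as the data set optimised it on its own) was 3.3 kcal/mol too low.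

What of the two sides? The calculation gives a reaction energy of -23.8 kcal/mol in electronic energy at B3LYP-D3/TZVP in the gas phase (between the molecules of the two sides, each as the data set optimised it on its own). For the way back it gives a reverse barrier in electronic energy at B3LYP-D3/TZVP in the gas phase (above the product as the data set optimised it on its own) that comes to 85.1 kcal/mol.

How would the distances in the ring look? The forecaster reasoned that unsubstituted ethene should make its new bonds late. It expected the bond to the aldehyde carbon to be the less developed of the two, because that carbon would also have to keep up its carbonyl conjugation. It pictured the breaking bond as clearly stretched, and it expected the forming bond at C2 to be the longer of these two distances.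

What does the geometry of the saddle point show? The calculation gives 2.17 Å for C7-C1 and 1.72 Å for C3-C2 and 1.85 Å for C1-C2 at the transition state. On the forming bond at the aldehyde carbon: the forecast of 2.20 Å for C3-C2 was 0.48 Å too long. On the breaking bond: the forecast of 2.10 Å for C1-C2 was 0.25 Å too long.

How far has each bond changed? A word on the quantities: charges are IAO charges and bond orders are Wiberg bond orders in the IAO basis, at B3LYP-D3(BJ)/def2-SVP on the data set's geometries. For the two new bonds, the bond order of C3-C2 at the transition state, 0.65, is larger than that of C7-C1, 0.29. As shares of the whole change, C3-C2 has made 64% of its change in bond order at the transition state, and C7-C1 has made 30% of its change in bond order. The forecaster's expectation that C3-C2 would be the less developed of the new bonds did not hold. For the breaking bond, C1-C2 has made 45% of its change in bond order. The ethene bond shows a bond order of 1.22 for C7-C3.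

Where does the saddle point stand between the two sides? Averaged over the ring, the three forming and breaking bonds have made 46% of their change in bond order on average, and the saddle point is central.

Answer: a barrier of 61.3 kcal/mol in electronic energy at B3LYP-D3/TZVP in the gas phase (above the separate reactants, each as the data set optimised it on its own); C3-C2 further along than C7-C1 at the transition state.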